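`C1CC[C:3]([CH-:1][N+:7]#[C:8]C2CC2)=[C:4]([CH3:6])C1`

H6-C8 has to be made and H6-C6 has to be broken in the step `C1CC[C:3]([CH-:1][N+:7]#[C:8]C2CC2)=[C:4]([CH3:6])C1>>C1CC/[C:3](=[CH:1]/[N:7]=[CH:8]/C2CC2)[C:4](=[CH2:6])C1`. As drawn, from left to right, this step is a [1,6] shift of hydrogen from a methyl group, cis to the dipole on the far carbon of the vinyl group, to the nitrile carbon of a C-vinyl nitrile ylide, giving a 2-azatriene.

The reactant `[CH3:6][C:4]1=[C:3]([CH-:1][N+:7]#[C:8]C2CC2)CCCC1` is built on a six-membered carbon ring that holds the double bond C4-C3. C4 bears the methyl carbon C6, and H6 is one of the three hydrogens on C6. C3 bears C1, a carbon with one hydrogen and a formal negative charge. C1 is joined to N7, which has a formal positive charge and a triple bond to C8. C8 carries a cyclopropyl group and, in the reactant, no hydrogen. The chain that links the two carbons between which H6 has to pass runs C6, C4, C3, C1, N7, C8.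

In the product `[CH2:6]=[C:4]1CCCC/[C:3]1=[CH:1]/[N:7]=[CH:8]/C1CC1`, C8 holds the former H6 and keeps the cyclopropyl group, and the drawing has no formal charges left. C6 is now a terminal methylene carbon on the ring. C6-C4 rises to a double bond. C3-C1 rises to a double bond. C4-C3 drops to a single bond, and N7-C8 drops to a double bond. The six-membered ring stays whole on both sides of the arrow, and C1-N7 is drawn as a single bond on both sides.

The drawings say which atoms are involved; what they leave open is the height of the path and the place of its transition state. For what comes now, the level is B3LYP-D3(BJ)/def2-SVP in the gas phase, the energies are given in electronic energy and a barrier is counted from the minimum at the reactant end of the path, unless something else is named, and the bond orders are of Wiberg's kind, in the IAO basis. The path runs in one stage. The bonds to look at along it are H6-C8 and H6-C6. 25% into the stretch of the path in which the bonds change, the electronic energy at B3LYP-D3(BJ)/def2-SVP in the gas phase stands at 6.1 kcal/mol above the minimum at the reactant end of the path; H6-C8 is 1.87 Å long (bond order 0.09), H6-C6 is 1.12 Å long (0.85).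

Where along this stretch does the transition state lie? The transition state comes at 58% of the stretch of the path in which the bonds change. The same two bonds, H6-C8 and H6-C6, are the ones to read at that point. 58% into the stretch of the path in which the bonds change, the electronic energy at B3LYP-D3(BJ)/def2-SVP in the gas phase stands at 11.1 kcal/mol above the minimum at the reactant end of the path; H6-C8 is 1.39 Å long (bond order 0.42), H6-C6 is 1.32 Å long (0.51).

How high is the barrier? The path carries a barrier that comes to 11.1 kcal/mol above the minimum at the reactant end of the path, in electronic energy at B3LYP-D3(BJ)/def2-SVP in the gas phase. Beside it stands a barrier that comes to 14.7 kcal/mol above the minimum at the reactant end of the path, in electronic energy at ωB97M-V/def2-TZVP//B3LYP-D3(BJ)/def2-SVP in the gas phase.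

How far, in bond order, have the bonds at H6 moved at the transition state? At the transition state the two forming and breaking bonds stand, on average, at 46% of their change in bond order; under 40% counts as early and over 60% as late, so it is central; the per cent of the stretch measures something else, the place on the way.

The point at 58% of the stretch of the path in which the bonds change is not the path's end: its energy stands 24.2 kcal/mol above the minimum at the product end of the path. The step carries a -13.1 kcal/mol reaction energy between the minima at the two ends of the path, in electronic energy at B3LYP-D3(BJ)/def2-SVP in the gas phase.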